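`O=C1CC/[N+:6](=[CH:3]/c2ccc(Br)cc2)[N-:4]1.[CH2:7]=[O:8]`

How do the barrier and the transition state of this addition to formaldehyde differ between a methyl group and a 4-bromophenyl group on C3?

Both reactions share the same ring, with its carbonyl group and its two adjacent nitrogens, and the same partner, as drawn for the 4-bromophenyl member, `O=C1CC/[N+:6](=[CH:3]/c2ccc(Br)cc2)[N-:4]1.[CH2:7]=[O:8]>>O=C1CC[N:6]2[C@@H:3](c3ccc(Br)cc3)[O:8][CH2:7][N:4]12`, and for the methyl member, `C/[CH:3]=[N+:6]1/CCC(=O)[N-:4]1.[CH2:7]=[O:8]>>C[C@@H:3]1[N:6]2CCC(=O)[N:4]2[CH2:7][O:8]1`. In each, C3 is doubly bonded to N6, which carries the positive formal charge, and N4 carries the negative one. Two bonds form, C3-O8 and N4-C7. C3-N6 drops to a single bond and O8-C7 drops to a single bond. One thing changes: the group on C3, an atom that gains a bond.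

What does that group do to the height of the barrier? Which of the two new bonds differs between the members, and in which direction? Does the charge on C3 differ, and does the end of the step?

The level is ωB97M-V/def2-TZVP//B3LYP-D3(BJ)/def2-SVP in the gas phase, the energies are given in electronic energy and a barrier is counted from the separated molecules, unless something else is named. In the calculation, from the methyl member to the 4-bromophenyl member the barrier in electronic energy above the separated molecules at ωB97M-V/def2-TZVP//B3LYP-D3(BJ)/def2-SVP in the gas phase goes up by 1.8 kcal/mol, from 1.9 kcal/mol to 3.7 kcal/mol. The geometry calculation gives its own pair of barriers, and the barrier in electronic energy above the separated molecules at B3LYP-D3(BJ)/def2-SVP in the gas phase for the methyl member, 0.6 kcal/mol, is lower than that for the 4-bromophenyl member, 3.8 kcal/mol.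

Now the transition states. Charges are IAO charges and bond orders are Wiberg bond orders in the IAO basis, at B3LYP-D3(BJ)/def2-SVP. Along the path, the transition state is central in both members.

The group stands on C3, and O8 is the atom that reaches it. How long is C3-O8 in the two members? In the optimised structures, C3-O8 at the transition state of the 4-bromophenyl member, 2.07 Å, is longer than that bond at the transition state of the methyl member, 2.03 Å. N4 is joined to N6, and N6 to C3. The other new bond is N4-C7. For this bond, N4-C7 at the transition state of the methyl member, 1.89 Å, is longer than that bond at the transition state of the 4-bromophenyl member, 1.82 Å.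

What charge does C3 carry in each member? The methyl member has a charge of 0.11 e on C3 at the transition state of the methyl member, and the 4-bromophenyl member has a charge of 0.09 e on C3 at the transition state of the 4-bromophenyl member. The two members are about the same in the charge on N4, the charge on O8 and the charge on C7, all at the transition state.

Computed for the whole step, the reaction energy in electronic energy between the separate, relaxed molecules of the two sides at ωB97M-V/def2-TZVP//B3LYP-D3(BJ)/def2-SVP in the gas phase for the methyl member, -30.9 kcal/mol, and that for the 4-bromophenyl member, -30.0 kcal/mol, are about the same.

Which distance at the transition state goes with the barrier in this pair?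

In this pair the lower barrier in electronic energy above the separated molecules at ωB97M-V/def2-TZVP//B3LYP-D3(BJ)/def2-SVP in the gas phase goes with the longer N4-C7 distance at the transition state.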